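`C=CC[N+:6](=[CH2:7])[O-:1].C[C:9]#[CH:5]>>C=CC[N:6]1[CH2:7][C:9](C)=[CH:5][O:1]1`

`C=CC[N+:6](=[CH2:7])[O-:1].CS[C:9]#[CH:5]>>C=CC[N:6]1[CH2:7][C:9](SC)=[CH:5][O:1]1`

The pair shown is made of two reactions of a single class: from left to right as drawn, a 1,3-dipolar cycloaddition of a nitrone to an alkyne each time.

Both the methyl member and the methylthio member have the same nitrone on the left-hand side, `C=CC[N+:6](=[CH2:7])[O-:1]`: N6 carries a formal positive charge, an allyl group and a double bond to the methylene carbon C7, and O1, bound to N6, carries a formal negative charge. Beside it stands a terminal alkyne, `C[C:9]#[CH:5]` in the methyl member and `CS[C:9]#[CH:5]` in the methylthio member, with a triple bond C9-C5 and a hydrogen on C5. The right-hand side is one neutral molecule, `C=CC[N:6]1[CH2:7][C:9](C)=[CH:5][O:1]1` in the methyl member and `C=CC[N:6]1[CH2:7][C:9](SC)=[CH:5][O:1]1` in the methylthio member, with a five-membered ring that runs through N6, C7, C9, C5 and O1. Two bonds are new there: C7-C9 and O1-C5. C7-N6, double on the left-hand side, is a single bond on the right-hand side; C9-C5, triple on the left-hand side, is a double bond. The formal charges on N6 and O1 are gone. The one group that is changed is the group on C9: a methyl group in the methyl member, a methylthio group, bound through sulfur, in the methylthio member. On each side it stands directly on C9, one of the atoms whose bonds change.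

Reaction energies are ranked with their signs, the more negative being the lower, and not ranked at 1.0 kcal/mol or less apart; neither the kind of energy nor the medium changes: each number is an electronic reaction energy in the gas phase; the four numbers rest on the structures optimised at B3LYP-D3(BJ)/def2-SVP; both reaction energies are defined alike: the difference between the separate, relaxed molecules of the two sides, with the left-hand side subtracted.

At B3LYP-D3(BJ)/def2-SVP the methyl member shows a reaction energy of -49.0 kcal/mol, the methylthio member one of -51.2 kcal/mol; the methylthio member's reaction energy is the lower of the two, by 2.2 kcal/mol.

Taken at ωB97M-V/def2-TZVP, the reaction energy is -48.8 kcal/mol in the methyl member's case and -50.9 kcal/mol in the methylthio member's; the two differ by 2.1 kcal/mol, with the methylthio member the lower.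

Subtracting the methyl member's reaction energy from the methylthio member's gives the energy of a formal exchange: the methylthio member's reaction forwards, the methyl member's backwards.

On going from B3LYP-D3(BJ)/def2-SVP to ωB97M-V/def2-TZVP the reaction energy of the methyl member shifts by +0.2 kcal/mol, the one of the methylthio member by +0.3 kcal/mol; that takes the difference from -2.2 kcal/mol to -2.1 kcal/mol: a change of 0.1 kcal/mol.

Within the class (293 counted pairs from 297 reactions), a pair's difference changes by a median of 0.7 kcal/mol, against 0.9 kcal/mol for a reaction energy alone, both as sizes; in eight pairs out of ten the change is 1.9 kcal/mol or less; of 188 pairs with a lower member at B3LYP-D3(BJ)/def2-SVP, that member is still the lower at ωB97M-V/def2-TZVP in 174, the other one in none, and the call is too close in 14; this pair is part of that count.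

If the pair is a new one of this class, the difference at B3LYP-D3(BJ)/def2-SVP serves as the estimate at ωB97M-V/def2-TZVP, to within 1.9 kcal/mol eight times out of ten; the ranking is kept in 174 of 188 ranked pairs; the 0.7 kcal/mol of a difference compares with 0.9 kcal/mol for a reaction energy on its own: larger, though not double; agreement between the two settings is counted; the accuracy of either level is a separate matter.

The rule, applied to this pair, misses by 0.1 kcal/mol, within the 1.9 kcal/mol allowed; the methylthio member stays the lower member, at B3LYP-D3(BJ)/def2-SVP and at ωB97M-V/def2-TZVP.

How often such an estimate holds was counted on some computed cases of the class; for further cases it may hold less often.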